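I begin with the bonds in `c1(Br)c(N)[c:9](c2nc(-c3ccccc3)c(C)nc2c1)[Cl:4].c1(cc[c:2](cc1)[O-:1])F>>c12nc(C)c(-c3ccccc3)nc1[c:9]([O:1][c:2]1ccc(cc1)F)c(N)c(c2)Br.[Cl-:4]`: C9-O1 has to form and C9-Cl4 has to break. What happens here is an attack of an anionic nucleophile at an aromatic carbon that bears a halogen. I read the structures next. O1 carries the negative charge of the 4-fluorophenoxide and is bonded to C2. C9 carries Cl4 and sits beside the ring carbon with the amino group. In the product O1 joins C9 and C2, and Cl4 stands alone as chloride. Now my questions. How high is the saddle point between these two sides? Is that one number, or several? Which kind of energy do I mean, and from which zero do I count? I fix my terms: gas-phase electronic energy is meant, measured from the separated molecules, save where noted. The neural network potential OrbMol v2 provided both geometries and energies. My first answer is a 2.7 kcal/mol barrier, in electronic energy, above the separate molecules. Next I change the kind of energy. Low modes after Grimme means that each vibration's entropy lies between that of a harmonic oscillator and that of a free rotor, the softer vibrations sitting closer to the rotor, while zero-point energy and enthalpy stay harmonic. On the scale of free energy (Grimme's treatment of low modes, 298 K, 1 atm), the barrier from the isolated molecules is 13.8 kcal/mol above its value in electronic energy. I write down the result as a 16.5 kcal/mol barrier, in free energy, above the isolated molecules. Now the zero. The two partners also form a minimum with each other, and I can count from there. The electronic barrier is 20.9 kcal/mol higher from the partners' complex than from the separate molecules. I now hold a 23.6 kcal/mol barrier, in electronic energy, above the two partners' complex. Beside it I set a 22.7 kcal/mol barrier, in free energy, above the complex of the two partners. Where does the step lead? This step has a -16.8 kcal/mol reaction energy, in electronic energy, from the first minimum to the last, with the products together as one complex (a count from the complex of the reactants, not from the isolated molecules). The path was followed from a single starting conformer. The potential aims to copy ωB97M-V with def2-TZVPD. A fit to DFT on like steps lowered the energy of the saddle point by three tenths of a kcal/mol.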